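`N#CC[N:4]=[N+:7]=[N-:8].CC[C:2]#[C:5]C>>CC[c:2]1[n:8][n:7][n:4](CC#N)[c:5]1C`

`N#CC[N:4]=[N+:7]=[N-:8].C[C:5]#[C:2]CO>>C[c:5]1[n:4](CC#N)[n:7][n:8][c:2]1CO`

Taken from left to right as drawn, the one reaction is a 1,3-dipolar cycloaddition of an azide to an alkyne and so is the other.

The single change between the two drawings: the ethyl member carries an ethyl group on C2, and the hydroxymethyl member carries a hydroxymethyl group on C2. Left-hand side, both members: the azide, with a cyanomethyl group on N4 and formal charges on N7 and N8, plus an alkyne whose triple bond joins C2 and C5, with a methyl group on C5. Right-hand side, both members: one molecule, built on a five-membered ring that runs C2, N8, N7, N4, C5 and back to C2. New on the right: N4-C5 forms and N8-C2 forms, two bonds that close the ring. Gone on the right: the triple bond between C2 and C5 and the formal charges of the azide. No pair of atoms bonded on the left is unbonded on the right. The changed group stands on C2 on both sides of each reaction, attached directly to an atom whose bonds change. In the hydroxymethyl member, its oxygen is two bonds from C2.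

The structures of reactants and products were optimised once, at B3LYP-D3(BJ)/def2-SVP, and their harmonic frequencies come from that level too; two reaction energies within 1.0 kcal/mol of each other are too close to call; otherwise the more negative one is named as the lower; for both members the reaction energy is taken between the separate, relaxed molecules of the two sides, right-hand side less left-hand side; the level B3LYP-D3(BJ)/def2-SVP and the gas phase are common to the four reaction energies; a molecule's zero-point-corrected energy takes in, beside the electronic energy, the energy that its harmonic vibrations keep at absolute zero.

For the reaction energy in electronic energy the calculation returns -73.7 kcal/mol for the ethyl member and -76.1 kcal/mol for the hydroxymethyl member; the difference comes to 2.4 kcal/mol, and the lower value belongs to the hydroxymethyl member.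

In the zero-point-corrected energy the reaction energy of the ethyl member is -69.0 kcal/mol and that of the hydroxymethyl member -71.2 kcal/mol: a difference of 2.2 kcal/mol, and the hydroxymethyl member lies lower.

Run the hydroxymethyl member's reaction forwards and the ethyl member's backwards, on paper: the energy of that exchange is the hydroxymethyl member's reaction energy less the ethyl member's.

From electronic energy to the zero-point-corrected energy, +4.7 kcal/mol is the shift of the ethyl member's reaction energy and +4.9 kcal/mol that of the hydroxymethyl member's; the difference reads -2.4 kcal/mol in electronic energy and -2.2 kcal/mol in the zero-point-corrected energy and so changes by 0.2 kcal/mol.

The count for this class covers 420 pairs built from 327 reactions: by size, reaction energies shift by 5.0 kcal/mol in the median and differences change by 0.1 kcal/mol; eight in ten differences change by no more than 0.3 kcal/mol; ranking is possible in electronic energy for 264 pairs: in the zero-point-corrected energy the ranking comes out the same in 255, opposite in none, too close to call in 9; that count includes this pair.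

On a further pair from this class, the difference in electronic energy serves as the estimate in the zero-point-corrected energy, to within 0.3 kcal/mol eight times out of ten; the lower member stays the lower in 255 of 264 pairs that can be ranked; the 0.1 kcal/mol of a difference compares with 5.0 kcal/mol for a reaction energy on its own: at least double; the 0.3 kcal/mol reflects how the differences scatter, not how accurate the harmonic treatment is.

Held against that rule, this pair's difference changes by 0.2 kcal/mol, within the rule's 0.3 kcal/mol; in electronic energy as in the zero-point-corrected energy, the lower reaction energy belongs to the hydroxymethyl member.

How often such an estimate holds was counted on some computed cases of the class; for further cases it may hold less often.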